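Between the two sides of `C[C:8]#[N+:5][CH-:1]/[C:7](C1OCCO1)=[N:2]/C>>C[c:8]1[n:5][cH:1][c:7](C2OCCO2)[n:2]1C`, the one bond to be made is C8-N2, while C8-N5, C7-N2 and C1-C7 change their drawn order. As drawn, from left to right, this step is a ring closure of a C-imidoyl nitrile ylide to an imidazole. The reactant is an open chain of the reacting atoms C8, N5, C1, C7 and N2, in that order, with a formal positive charge on N5 and a formal negative charge on C1. C8 is triple-bonded to N5 and carries a methyl group. C1 carries one hydrogen. C7 is double-bonded to N2 and bears a five-membered ring with two oxygens, attached through the carbon between those oxygens. N2 carries the second methyl group. The new bond joins the two ends of the chain, so a five-membered ring closes, and no bond is broken. The drawn product has no formal charge; C8 stands between N2, the ring nitrogen with a methyl group, and N5, the ring nitrogen with none. In one drawing of that ring, C8-N5 is a double bond, C7-N2 drops to a single bond and C1-C7 rises to a double bond. The zero of every barrier is the reactant at its lowest located minimum; every barrier here is an electronic energy at B3LYP-D3(BJ)/def2-SVP; the structures are the gas-phase ones throughout, and a solvent model is laid on them in single-point calculations. From the gas phase to a conductor-like polarizable continuum model of acetonitrile this step's barrier goes from 1.2 kcal/mol to 2.2 kcal/mol: a change of +1.0 kcal/mol. Among the steps counted for the class, 64 in all, eight of ten shifts lie from +0.4 kcal/mol to +1.3 kcal/mol, around a median of +0.9 kcal/mol; this step, itself counted, lies within that span. Where a further step of this class comes in, the class's rule gives that step's barrier in the conductor-like model of acetonitrile as the one in the gas phase plus 0.9 kcal/mol, the margin being 0.5 kcal/mol, the farthest that the span runs from its median; the margin is on the shift alone, not on how true the continuum model is; with 0.5 kcal/mol of margin on 0.9 kcal/mol, eight cases of ten share the sign of the shift, while its size runs from +0.4 kcal/mol to +1.3 kcal/mol. On the present step 1.2 kcal/mol plus 0.9 kcal/mol comes out at 2.1 kcal/mol, and the calculation in the conductor-like model of acetonitrile has 2.2 kcal/mol; the two lie 0.1 kcal/mol apart, inside the margin; had nothing been added, 1.0 kcal/mol would lie between the two.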